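Start with what sits on the reacting atoms as drawn. In `[CH2:6]=[C:9]=O` the central carbon C9 carries an oxygen and is double-bonded to C6, a methylene end with two hydrogens and nothing else on it. In `[O:3]=[C:4]=CBr` the central carbon is C4. It is double-bonded to O3 on one side and, on the other, to a carbon that carries the bromine and one hydrogen. The bromine therefore sits one atom away from C4 and does not touch the atoms that join. Each partner has two double bonds that share its central carbon, and each lends one of them to the reaction: the carbon-carbon one in the parent ketene, the carbon-oxygen one in the brominated ketene.

Two bonds form, C6-C4 and C9-O3. C6-C9 drops to a single bond, and C4-O3 drops to a single bond. The drawn product `O=[C:9]1[CH2:6]/[C:4](=C\Br)[O:3]1` holds a four-membered ring. Its ring members are C9, C6, C4 and O3, in that order around the ring. The oxygen on C9 stays outside the ring as a carbonyl oxygen, and the bromine-bearing carbon stays outside it too, double-bonded to C4.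

The step drawn here, read from left to right, is a [2+2] cycloaddition of two ketenes to a 4-alkylidene beta-lactone (the diketene type).

The forecaster reasoned that C6 would act as the nucleophile and attack the electrophilic C4 first. It thought that the bromine would make C4 a better electrophile. The forecaster reasoned that this should put the barrier below that of a typical ketene dimerization. O3 was expected to swing onto C9 once C6-C4 was largely formed, and that ring closure would look like a second stage. The forecaster judged that the saddle point should sit roughly midway between complex and product because the first bond would be fairly advanced and the second barely begun.

Now to the calculation, and to the path from the reactant end onward. What follows is electronic energy at B3LYP-D3(BJ)/def2-SVP in the gas phase wherever nothing else is named, with each barrier counted from the complex of the two partners. The bond orders are of Wiberg's kind, in the IAO basis and the charges are IAO charges.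

On the way up, the thing to watch is the pair of atoms that must join on each side of the ring.

25% into the stretch of the path in which the bonds change, the electronic energy at B3LYP-D3(BJ)/def2-SVP in the gas phase stands at 14.2 kcal/mol above the complex of the two partners; C6-C4 is 1.98 Å long (bond order 0.36), C9-O3 is 2.75 Å long (0.05).

How high is the top of this climb? The climb comes out as a barrier in electronic energy above the complex of the two partners at B3LYP-D3(BJ)/def2-SVP in the gas phase that comes to 18.3 kcal/mol. Beside it stands a barrier in electronic energy above the complex of the two partners at ωB97M-V/def2-TZVP//B3LYP-D3(BJ)/def2-SVP in the gas phase that comes to 18.1 kcal/mol. The blind forecast of 24.0 kcal/mol for the barrier in electronic energy above the complex of the two partners at B3LYP-D3(BJ)/def2-SVP in the gas phase came out 5.7 kcal/mol too high.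

Where along the path does that top stand? The transition state lies at 47% of the stretch of the path in which the bonds change. And how do the two contacts look at about that place?

47% into the stretch of the path in which the bonds change, the electronic energy at B3LYP-D3(BJ)/def2-SVP in the gas phase stands at 18.3 kcal/mol above the complex of the two partners; C6-C4 is 1.64 Å long (bond order 0.73), C9-O3 is 2.42 Å long (0.14).

C6-C4 is further along than C9-O3 at the transition state. As for its place in the reaction, the blind forecast that the transition state would be central holds: judged by how far the bond changes have come, the transition state is central.

Do the two bonds change together or one after the other? C6-C4 reaches half of its change at 33% of the stretch of the path in which the bonds change, and C9-O3 reaches half of its change at 72% of that stretch. The blind forecast that C6-C4 would change before C9-O3 along the path holds: along the path C9-O3 lags behind C6-C4.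

Now the shape of the whole path. Seen from end to end, the forecast that the path would run in two stages does not hold: the path has a single stage.

The remaining thing to look at is the same pair of contacts at the far side of the stretch, on the two sides of the ring that the drawing closes.

98% into the stretch of the path in which the bonds change, the electronic energy at B3LYP-D3(BJ)/def2-SVP in the gas phase stands at 9.8 kcal/mol below the complex of the two partners; C6-C4 is 1.50 Å long (bond order 0.98), C9-O3 is 1.47 Å long (0.88). The point at 98% of that stretch is not the path's end: its energy stands 17.9 kcal/mol above the minimum at the product end of the path. Over the whole step the calculation finds a reaction energy in electronic energy between the minima at the two ends of the path at B3LYP-D3(BJ)/def2-SVP in the gas phase that comes to -27.7 kcal/mol.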